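Student: When somebody quotes "the barrier" for this cycloaddition, what number do they mean?

Tutor: Look at the drawn structures before any number. In `O=[C:5]=[CH:9]F` the carbon C9 carries a fluorine and a hydrogen, and its neighbour C5 carries the oxygen. In `C1[CH:4]=[CH:2]1` the atoms C4 and C2 share the double bond of a three-membered ring, and one methylene group joins them. The product is `O=[C:5]1[C@H:9](F)[C@H:2]2C[C@@H:4]12`. C9-C2 forms and C5-C4 forms. C9-C5 drops to a single bond, and C4-C2 drops to a single bond as well. A four-membered ring with a carbonyl group is thereby fused to the three-membered one.

A forecaster who saw only these structures reasoned as follows. The forecaster thought that the fluorine would make C5 more electrophilic and should speed up the bond making. It reasoned that the ring double bond would release energy once C2 and C4 become tetrahedral, so the alkene should be unusually reactive. The forecaster concluded that the activation should lie below that of simple alkenes. For the reaction energy, the forecaster argued that the change of two π bonds into two σ bonds should give back heat, and it expected a large release even with two small rings kept in the product.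

Now a convention is needed: energies are given in electronic energy at ωB97M-V/def2-TZVP//B3LYP-D3(BJ)/def2-SVP in the gas phase, unless something else is named, and a barrier is counted from the separated molecules. For the saddle point the calculation gives a barrier of 8.6 kcal/mol in electronic energy above the separated molecules at ωB97M-V/def2-TZVP//B3LYP-D3(BJ)/def2-SVP in the gas phase. On the activation energy, the blind forecast of 12.0 kcal/mol for the barrier in electronic energy above the separated molecules at ωB97M-V/def2-TZVP//B3LYP-D3(BJ)/def2-SVP in the gas phase lies 3.4 kcal/mol over the calculated value. Product against reactants comes out as a -67.8 kcal/mol reaction energy in electronic energy between the separate, relaxed molecules of the two sides at ωB97M-V/def2-TZVP//B3LYP-D3(BJ)/def2-SVP in the gas phase. The blind forecast of -50.0 kcal/mol for the reaction energy in electronic energy between the separate, relaxed molecules of the two sides at ωB97M-V/def2-TZVP//B3LYP-D3(BJ)/def2-SVP in the gas phase lies 17.8 kcal/mol over the calculated value.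

The starting point of the count can be changed. The two partners form a complex, and from there the same saddle point shows a barrier of 11.7 kcal/mol in electronic energy above the complex of the two partners at ωB97M-V/def2-TZVP//B3LYP-D3(BJ)/def2-SVP in the gas phase. At the level of the geometries themselves, counted from the complex of the two partners the barrier in electronic energy at B3LYP-D3(BJ)/def2-SVP in the gas phase is 4.0 kcal/mol higher than counted from the separated molecules. One caution: in a basis of this size each partner borrows the other's basis functions once the two are close, which lowers the complex and the transition state by a few kcal/mol against the separated molecules (basis-set superposition).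

The level of theory is the other setting, on unchanged geometries. With the separated molecules as zero again, on the geometries optimised at B3LYP-D3(BJ)/def2-SVP, the saddle point's and those of the minima on both sides, the barrier in electronic energy above the separated molecules in the gas phase comes to 4.7 kcal/mol at B3LYP-D3(BJ)/def2-SVP, 3.6 kcal/mol at B3LYP-D3(BJ)/6-31G(d), 6.1 kcal/mol at B3LYP-D3(BJ)/def2-TZVP and 8.6 kcal/mol at ωB97M-V/def2-TZVP. For one basis set, in electronic energy in the gas phase, the change from B3LYP-D3(BJ)/def2-SVP to B3LYP-D3(BJ)/6-31G(d)//B3LYP-D3(BJ)/def2-SVP lowers the barrier, counted from the separated molecules, by 1.1 kcal/mol. With the triple-zeta basis, in electronic energy in the gas phase, the change from B3LYP-D3(BJ)/def2-SVP to B3LYP-D3(BJ)/def2-TZVP//B3LYP-D3(BJ)/def2-SVP raises the barrier, counted from the separated molecules, by 1.4 kcal/mol.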